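The bonds to be made and broken are read from the drawn reaction, `C[c:5]1[n:6][n:10][cH:1][n:9][n:2]1.C1CC1[C:7]#[CH:8]>>C[C@@:5]12[N:6]=[N:10][C@@H:1]([N:9]=[N:2]1)[CH:8]=[C:7]2C1CC1`. As drawn, from left to right, this step is a Diels-Alder reaction of an azine with an alkyne. Two bonds are new on the product side, C5-C7 and C1-C8, and no bond is gone: the remaining changes lie in bond order. The left side holds two molecules. One is a methyl-substituted tetrazine, a six-membered ring of four nitrogen and two carbon atoms, in which C5 and C1 stand opposite each other, with N6 and N10 between them on one side and N2 and N9 on the other. C5 carries the methyl group and C1 a hydrogen. The other is cyclopropylacetylene, a terminal alkyne: C7 carries the cyclopropyl group and C8 a hydrogen. The right side is one molecule, a bicycle with C5 and C1 as bridgeheads, joined by three two-atom bridges: N6-N10, N2-N9 and C7-C8. C5-N2, C5-N6, N9-C1 and N10-C1 each drop to a single bond, N2-N9 and N6-N10 each rise to a double bond, and the triple bond C7-C8 becomes a double bond. The methyl-bearing C5 is joined to the cyclopropyl-bearing C7, and the two hydrogen-bearing carbons, C1 and C8, are joined to each other. Both levels are run on one set of geometries, from B3LYP-D3(BJ)/def2-SVP; electronic energies in the gas phase are used throughout; by reaction energy is meant the difference between the separate, relaxed molecules of the two sides. At M06-2X/def2-TZVP this step's reaction energy is -36.7 kcal/mol; at ωB97M-V/def2-TZVP it is -39.7 kcal/mol; that is a shift of -3.0 kcal/mol. For this class (182 counted steps), shifts run from -4.0 kcal/mol to -2.2 kcal/mol in eight cases of ten, with a median of -3.1 kcal/mol; this step, one of those counted, lies inside that span. Given a further step of the class, the reaction energy at ωB97M-V/def2-TZVP is estimated as the one at M06-2X/def2-TZVP less 3.1 kcal/mol, allowing 0.9 kcal/mol, as far as that span reaches from the median; the margin tells how well the one level can stand in for the other in this class, not how accurate either is. This step by the rule: -36.7 kcal/mol less 3.1 kcal/mol comes to -39.8 kcal/mol; the value computed at ωB97M-V/def2-TZVP is -39.7 kcal/mol, 0.1 kcal/mol away, inside the margin; the rule aside, 3.0 kcal/mol separates the value at M06-2X/def2-TZVP from the value at ωB97M-V/def2-TZVP.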